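Question: for the ring opening `N[C-:1]1[NH+:5]=[N:4][NH:3][CH2:8]1>>[H]/[N:3]=[N:4]\[NH:5][C:1](N)=[CH2:8]`, what does a reading of the structures alone lead to, and what does the calculation give?

The forecaster could see the two drawn structures, the list of changing bonds, the method and the medium. No energy, no length and no bond order of the calculation was visible to it. The reactant `N[C-:1]1[CH2:8][NH:3][N:4]=[NH+:5]1` is a five-membered ring drawn with a negative formal charge on C1, which carries an amino group, and a positive formal charge on N5. The product `[H]/[N:3]=[N:4]\[NH:5][C:1](=[CH2:8])N` is an open chain drawn without formal charges. Between the two drawings C8-N3 breaks. C1-C8 rises to a double bond, as does N4-N3, and N4-N5 drops to a single bond.

The forecaster reasoned that the electron pair on C1 would push into the bond to C8 and expel N3. It thought that the amino group should make C1 a stronger donor. To the forecaster, N3 should be a good leaving centre, since the cationic part next to it would take up the developing negative charge. The forecaster expected a product without charge separation to lie well below the reactant in energy. Against an effortless opening, the forecaster argued that the ring would keep the pair on C1 poorly aligned with the breaking bond. It reasoned that puckering and pyramidalisation at C1 would be needed, and that some delocalisation of the ylide would have to be given up. The forecaster concluded that the barrier should be small without vanishing. The forecaster inferred that the transition state should look like the reactant, with the breaking bond stretched but short of full cleavage, and it guessed an early position.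

The RGD1 data set gives the saddle point and the energies: electronic energies at B3LYP-D3/TZVP in the gas phase, each side as the set optimised it. Ours, on the set's geometries, are the bond orders (Wiberg, IAO basis) and the IAO charges, at B3LYP-D3(BJ)/def2-SVP. The set assigned the saddle point to this reaction with a trained classifier, and it reports no path followed from it at a DFT level.

The geometry at the breaking bond comes next. The optimised saddle point has a C8-N3 distance of 1.98 Å at the transition state. On this length, the forecast of 1.95 Å for C8-N3 is 0.03 Å shorter than the calculated value and counts as a hit.

The bond orders describe the same ring of five reacting atoms. The breaking bond has a bond order of 0.61 for C8-N3, and the carbon-carbon bond beside it has a bond order of 1.24 for C1-C8. Two other ring bonds show a bond order of 1.31 for N5-C1 and a bond order of 1.36 for N4-N3. As a share of the whole change, C8-N3 has made 41% of its change in bond order. Where the saddle point stands between the two sides: the blind forecast that the transition state would be early does not hold: this is a central transition state.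

Now the energies. For the step as written the data set has a reaction energy that comes to -22.9 kcal/mol. The back reaction, closing the ring again, faces a reverse barrier of 48.8 kcal/mol above the product. In the forward direction the calculation finds a 26.0 kcal/mol barrier above the reactant. The blind forecast of 12.0 kcal/mol for the barrier lies 14.0 kcal/mol under the calculated value.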